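Question: which bonds are made and broken in the step `CO[c:1]1[cH:8][cH:3]o[cH:5]1.C/[CH:4]=[CH:9]/[N+](=O)[O-]>>CO[C:1]1=[CH:8][C@@H:3]2O[C@H:5]1[C@@H:4](C)[C@@H:9]2[N+](=O)[O-]`, and how high is its barrier? The step drawn here, read from left to right, is a Diels-Alder reaction.

The bonds to be made are C3-C9 and C5-C4. No bond breaks outright; four bonds change order instead. C8-C1 rises to a double bond, C3-C8 drops to a single bond, C1-C5 drops to a single bond, and C9-C4 drops to a single bond.

The diene is `CO[c:1]1[cH:8][cH:3]o[cH:5]1`, a furan: a five-membered ring of C1, C8, C3, C5 and one oxygen, with the oxygen joined to C3 and C5. C1 bears a methoxy group, and C8, C3 and C5 each bear one hydrogen. The diene runs from C3 through C8 and C1 to C5.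

The dienophile is `C/[CH:4]=[CH:9]/[N+](=O)[O-]`, with its double bond between C9 and C4. C4 bears a methyl group and one hydrogen. C9 bears one hydrogen and a nitro group, drawn with a positive charge on nitrogen and a negative charge on one oxygen. The methyl and nitro groups stand trans across the double bond as drawn.

The ends of the diene meet the ends of the alkene, C3 with C9 and C5 with C4. At the saddle point the reacting atoms form a ring of six atoms, and the transition state is endo.

The product `CO[C:1]1=[CH:8][C@@H:3]2O[C@H:5]1[C@@H:4](C)[C@@H:9]2[N+](=O)[O-]` has a new carbon ring through C3, C8, C1, C5, C4 and C9, bridged between C3 and C5 by the former furan oxygen. C3, C5, C4 and C9 are drawn as defined stereocentres.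

Both barriers are electronic energies in the gas phase, counted from the separated molecules, on geometries from B3LYP-D3(BJ)/def2-SVP. The barrier of this step: 14.7 kcal/mol at B3LYP/def2-SVP; 4.9 kcal/mol at B3LYP-D3(BJ)/def2-SVP; the move, -9.8 kcal/mol. That move has a median of -10.5 kcal/mol in its class (3,831 steps computed alike) and runs from -12.3 kcal/mol to -9.0 kcal/mol in eight of ten: this step lies inside that span. A next step of this class computed alike: its barrier at B3LYP/def2-SVP plus the class's median, give or take 1.8 kcal/mol, is what to expect at B3LYP-D3(BJ)/def2-SVP: it held in eight of ten or more of these steps. For this step the sum is 4.2 kcal/mol and the barrier at B3LYP-D3(BJ)/def2-SVP 4.9 kcal/mol: 0.7 kcal/mol apart, within the allowance.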